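How high is the barrier for turning this amide about its central bond? Start from the drawing: `F[C:5]([C:2]([NH:6][c:7]1scc([n:4]1)-c1ccc(o1)[N+](=O)[O-])=[O:3])(F)F`. You read the moving part as C2-N6, the bond from the carbonyl carbon C2 to N6. On C2 you find O3 and C5, the carbon of the trifluoromethyl group; on N6 sit H6 and C7, a carbon of the thiazole ring, and that ring carries the nitrofuran at its far side. No bond forms or breaks: this is a turn about the carbon-nitrogen bond of an N-aryl amide. Which groups trade places? In the first minimum C7 stands on the side of O3, and in the second minimum H6 does. The coordinates and energies come from OrbMol v2 (a neural network potential). Here is how a forecaster reasoned from the drawing alone.

The forecaster began from the amide bond C2-N6, which owed its partial double-bond character to the lone pair of N6 feeding the carbonyl. The start looked like the usual arrangement, with the thiazole lying flat and its sulfur probably turned towards O3 for a favourable contact, while the bulky trifluoromethyl group stayed away from the ring. The end form lost that contact and pressed the ring against the trifluoromethyl group, with fluorine lone pairs repelling N4 or the sulfur, so the forecaster placed it clearly uphill and likely twisted. Opposing influences competed in the barrier: the strongly accepting trifluoroacetyl group tightened the amide bond, while the electron-poor thiazole, drained further by the nitrofuran, also pulled on the lone pair of N6. That second pull survived at the saddle, where the lone pair could still feed the ring with the carbonyl turned perpendicular, and this made the rotation cheaper. With nothing around the molecule to stabilise the polar flat amide, the forecaster settled on a moderate barrier. At the saddle, C2-N6 was expected to lose its double-bond character and stretch to roughly a single bond between trigonal centres.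

What did the calculation find? Gas-phase electronic energy is meant, counted from the starting minimum. The path passes over a saddle point 19.3 kcal/mol above the start. The path began from one initial conformer. On the barrier the forecaster gave 15.0 kcal/mol, which is 4.3 kcal/mol too low. Counted from the start, the final form is 8.1 kcal/mol higher. That leaves a barrier of 11.2 kcal/mol for the way back. The guess of 5.0 kcal/mol for end minus start ended up 3.1 kcal/mol too low.

What does the bond itself do? C2-N6 stands at 1.44 Å at the saddle, against 1.35 Å in the first minimum and 1.37 Å in the second minimum. The guess for the axis at the transition state, 1.43 Å, proved 0.01 Å too short. At the saddle point C2-O3 reads 1.19 Å; it is 1.21 Å in the first minimum and 1.20 Å in the second minimum. The total of the bond angles around N6 moves from 360° through about 345° at the transition state to 359°.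

How does the turn run? At the transition state the dihedral angle O3-C2-N6-H6 comes to 74°; it is about 180° in the first minimum and about 0° in the second minimum. The dihedral angle O3-C2-N6-C7 is about 0° in the first minimum, -66° in the transition state and about -170° in the second minimum. At the transition state both groups on N6 lean toward O3, one on each face of the carbonyl plane. Only one of the two paths over the top was calculated. Do other bonds take part? Yes: a turn about N6-C7 comes with the motion, and a turn about C2-C5 comes with the motion. In the first minimum the departure from flat about N6-C7 is about 0°, at the transition state about 25°, in the second minimum about 50°. The potential was trained to match ωB97M-V with def2-TZVPD.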